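In `Fc1ccccc1[C:7]1=[C:6](Cl)[C@@H:3]2CC[C@H:8]1[C:4]2=[O:2]>>[O+:2]#[C-:4].Fc1ccccc1[C:7]1=[CH:8]CC[CH:3]=[C:6]1Cl`, the ketone on the left carries a chlorine atom on C6 and, on C7, a phenyl ring with a fluorine atom on the carbon next to its point of attachment. C6 and C7 are the two ends of the carbon-carbon double bond of the reactant. C6 is joined to C3 and C7 to C8, and each of C3 and C8 bears one hydrogen. Two methylene groups link C3 and C8 on one side, and the carbonyl carbon C4, double-bonded to O2, links them on the other. The neighbours of C4 thereby differ: the chlorine-bearing carbon stands beside C3, and the carbon with the aryl ring stands beside C8. In the same step, C3-C4 and C8-C4 break, and C4 departs with O2 as carbon monoxide, drawn with a triple bond between the two atoms, a formal plus charge on oxygen and a formal minus charge on carbon. C3-C6 rises to a double bond, C7-C8 rises to a double bond, and C6-C7 drops to a single bond. The other product is a diene, a ring of six atoms with two double bonds.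

We have computed 33 reactions of this reaction's class ourselves and counted them into a card (the numbers of one class's reactions, counted together); as drawn, each of them is a cheletropic loss of carbon monoxide from a cyclic ketone to a diene; they all start from a 7-norbornenone with groups on both carbons of the double bond; in all they have 15 to 19 non-hydrogen atoms. Measured from the minimum at the reactant end of the path, every barrier here is an electronic energy at ωB97M-V/def2-TZVP//B3LYP-D3(BJ)/def2-SVP in the gas phase. The card's median barrier is 38.1 kcal/mol, and eight of ten of its barriers lie between 35.6 kcal/mol and 39.3 kcal/mol. The card's test on itself: each member is left out in turn and given the median of the others; the mean absolute error is 1.2 kcal/mol, and 82% of the estimates lie within two kcal/mol. The other members' median gives this reaction 38.1 kcal/mol. For this reaction the calculation gives a barrier of 38.8 kcal/mol. Of the card's barriers eight in ten fill a range, and this one lies inside it. The estimate came out 0.7 kcal/mol too low, a miss smaller than the card's mean error of 1.2 kcal/mol. The two breaking bonds go by length on the card: the shorter of each reaction with the shorter ones, the longer with the longer; at the saddle point, the card has the shorter breaking bond (C8-C4 here) between 1.96 Å and 2.10 Å in eight of ten reactions and estimates 2.05 Å; calculated: 2.06 Å; the card has the longer breaking bond (C3-C4 here) between 2.11 Å and 2.27 Å in eight of ten reactions and estimates 2.15 Å; calculated: 2.16 Å.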